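`N#CC[N:1]=[N+:9]=[N-:4].Clc1ccc(C[C:2]#[CH:6])cc1`

Two bonds have to be made on this board, N1-C6 and N4-C2, and the drawing shows none that breaks outright: `N#CC[N:1]=[N+:9]=[N-:4].Clc1ccc(C[C:2]#[CH:6])cc1>>N#CC[n:1]1[n:9][n:4][c:2](Cc2ccc(Cl)cc2)[cH:6]1`.

The step drawn here, read from left to right, is a 1,3-dipolar cycloaddition of an azide to an alkyne.

Let us take the two molecules in turn and read off who is who. In `N#CC[N:1]=[N+:9]=[N-:4]` we have a chain of three nitrogens. N1 carries the methylene group with the cyano group on it, N9 stands in the middle with a formal plus charge, and N4 stands at the end with a formal minus charge. In `Clc1ccc(C[C:2]#[CH:6])cc1` the triple bond is C6-C2. C6 is the terminal carbon and carries a hydrogen, while C2 carries the methylene group that leads to the chlorinated benzene ring.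

Now we look at what the drawing asks for. N1 ends up bonded to C6, and N4 ends up bonded to C2. The product `N#CC[n:1]1[cH:6][c:2](Cc2ccc(Cl)cc2)[n:4][n:9]1` holds a new five-membered ring and no formal charges. Walking round that ring as drawn, we pass N1, N9, N4, C2 and C6 and come back to N1, which puts C6-C2 and N9-N4 inside it as well. The cyano group and the chlorine stay as drawn on both sides of the arrow.

Two conventions go on the board before we walk the path. For the energies, the setting, unless another is named: electronic energy, B3LYP-D3(BJ)/def2-SVP, the gas phase, with a barrier measured from the complex of the two partners. For the bonds, bond orders are Wiberg bond orders in the IAO basis and charges are IAO charges.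

We start the walk with our eyes on N1-C6 and N4-C2. Once 2% of the stretch of the path in which the bonds change lies behind, the electronic energy at B3LYP-D3(BJ)/def2-SVP in the gas phase has come to 14.4 kcal/mol above the complex of the two partners; N1-C6 measures 2.47 Å (bond order 0.08), N4-C2 measures 2.53 Å (0.07).

How high is the pass that we have to cross? The calculation finds a barrier that comes to 20.5 kcal/mol in electronic energy above the complex of the two partners at B3LYP-D3(BJ)/def2-SVP in the gas phase. Beside it stands a barrier that comes to 24.8 kcal/mol in electronic energy above the complex of the two partners at ωB97M-V/def2-TZVP//B3LYP-D3(BJ)/def2-SVP in the gas phase.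

Where on the path does that pass lie? The transition state comes at 29% of the stretch of the path in which the bonds change.

Is this transition state early or late? Early or late is judged here by the bond orders: on average the two forming bonds have come 22% of their way at the transition state (early under 40%, late over 60%), which makes it early; the place on the way, in per cent of the stretch, is a second measure.

Along the path the bonds change in one stage.

We now go past the transition state. N1-C6 and N4-C2 are again the bonds to read. Once 97% of the stretch of the path in which the bonds change lies behind, the electronic energy at B3LYP-D3(BJ)/def2-SVP in the gas phase has come to 51.5 kcal/mol below the complex of the two partners; N1-C6 measures 1.47 Å (bond order 1.15), N4-C2 measures 1.40 Å (1.24).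

From the point at 97% of that stretch the energy has 16.6 kcal/mol yet to fall to the minimum at the product end of the path. The calculation gives a -68.1 kcal/mol reaction energy in electronic energy between the minima at the two ends of the path at B3LYP-D3(BJ)/def2-SVP in the gas phase.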